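The step stands as `N#Cc1ccc([C:7](=[CH2:5])[N-:2][N+:9]#[C:4]c2ccccc2)cc1>>N#Cc1ccc([C:7]2=[N:2][N:9]=[C:4](c3ccccc3)[CH2:5]2)cc1`. On the left, C4 carries an unsubstituted phenyl ring and is joined to N9 by a triple bond. C5 is a methylene end, doubly bonded to C7. C7 carries a phenyl ring with a cyano group at its para position, and it also bears N2. The formal charges sit within the chain: N2 is negative and N9 is positive. C4 and C5, the two ends of that chain, are the atoms that must meet. On the right, C4-C5 forms. C7-C5 drops to a single bond and N2-C7 rises to a double bond. C4-N9, triple on the left, is double on the right. Neither N2 nor N9 bears a formal charge on that side. The product contains a five-membered ring, with both aryl groups attached to it.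

As drawn, from left to right, this step is a 1,5-electrocyclisation of an N-vinyl nitrile imine.

The barrier of one saddle point can be quoted as several numbers, all of them correct, according to how it is counted. How high does this saddle point lie above the reactant? How far does that height move when the geometries stay as they are and the level of theory changes? How far does it move when a continuum solvent enters? And where does the step end in energy?

Barriers are counted from the reactant at its lowest located minimum; unless something else is named they are given in electronic energy, in the gas phase, at ωB97M-V/def2-TZVP//B3LYP-D3(BJ)/def2-SVP. For this saddle point the calculation finds a barrier of 13.5 kcal/mol in electronic energy above the reactant at its lowest located minimum at ωB97M-V/def2-TZVP//B3LYP-D3(BJ)/def2-SVP in the gas phase.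

The same structures can be given other energies. Keeping the structures of the saddle point and of the minima on both sides as B3LYP-D3(BJ)/def2-SVP gave them, the barrier in electronic energy above the reactant at its lowest located minimum in the gas phase is 16.7 kcal/mol at B3LYP-D3(BJ)/def2-SVP, 16.9 kcal/mol at M06-2X/6-311+G(d,p), 16.8 kcal/mol at ωB97X-D/def2-SVP, 15.9 kcal/mol at ωB97X-D/def2-TZVP and 13.5 kcal/mol at ωB97M-V/def2-TZVP. Each of these can also be set beside the number from the level that produced the geometries. Taken singly, set against B3LYP-D3(BJ)/def2-SVP, M06-2X/6-311+G(d,p)//B3LYP-D3(BJ)/def2-SVP moves the barrier, counted from the reactant at its lowest located minimum, by 0.2 kcal/mol, which counts as about the same, both in electronic energy in the gas phase. Staying with the same saddle point, set against B3LYP-D3(BJ)/def2-SVP, ωB97X-D/def2-SVP//B3LYP-D3(BJ)/def2-SVP moves the barrier, counted from the reactant at its lowest located minimum, by 0.1 kcal/mol, which counts as about the same, both in electronic energy in the gas phase. Likewise, set against B3LYP-D3(BJ)/def2-SVP, ωB97X-D/def2-TZVP//B3LYP-D3(BJ)/def2-SVP moves the barrier, counted from the reactant at its lowest located minimum, by 0.8 kcal/mol, which counts as about the same, both in electronic energy in the gas phase.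

The remaining comparison concerns the medium, with two solvents and two continuum models for each. For the first solvent, going from the gas phase to a conductor-like polarizable continuum model of acetonitrile at B3LYP-D3(BJ)/def2-SVP, in electronic energy, moves the barrier, counted from the reactant at its lowest located minimum, by 0.1 kcal/mol, which counts as about the same. With its second model, going from the gas phase to the SMD (solvation model based on density) continuum model of acetonitrile at B3LYP-D3(BJ)/def2-SVP, in electronic energy, moves the barrier, counted from the reactant at its lowest located minimum, by 0.1 kcal/mol, which counts as about the same. Turning to the other solvent, going from the gas phase to a conductor-like polarizable continuum model of toluene at B3LYP-D3(BJ)/def2-SVP, in electronic energy, moves the barrier, counted from the reactant at its lowest located minimum, by 0.0 kcal/mol, which counts as about the same. With its second model, going from the gas phase to the SMD (solvation model based on density) continuum model of toluene at B3LYP-D3(BJ)/def2-SVP, in electronic energy, moves the barrier, counted from the reactant at its lowest located minimum, by 0.4 kcal/mol, which counts as about the same.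

The step leads to the ring drawn on the right. The step has a reaction energy in electronic energy between the minima at the two ends of the path at B3LYP-D3(BJ)/def2-SVP in the gas phase that comes to -41.1 kcal/mol. The step also has a reaction energy in electronic energy between the minima at the two ends of the path at ωB97M-V/def2-TZVP//B3LYP-D3(BJ)/def2-SVP in the gas phase that comes to -51.4 kcal/mol.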